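Read as drawn, the open chain `C=C/[CH:7]=[C:8](COC)\[CH:4]=[CH:9]/[CH3:1]` carries its substituents close to the reacting atoms. C1 is a methyl carbon at one end of the conjugated stretch and bears H1. The carbon that receives H1 is C7, which carries a vinyl group. Its neighbour C8 carries a methoxymethyl group. Between C1 and C7 lie C9, C4 and C8, and these five carbons form the path that H1 spans.

The product side is `C=C[CH2:7]/[C:8](COC)=[CH:4]\[CH:9]=[CH2:1]`, where the former H1 stands on C7 beside the vinyl group. H1-C1 breaks and H1-C7 forms. C1-C9 rises to a double bond, C9-C4 drops to a single bond, C4-C8 rises to a double bond, and C8-C7 drops to a single bond. The step drawn here, read from left to right, is a [1,5]-sigmatropic hydrogen shift.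

The saddle point and the minima on both sides were optimised at B3LYP-D3(BJ)/def2-SVP, in the gas phase. Every other level discussed here is a single point on those geometries. What follows concerns this one saddle point and its two minima alone. How high is the barrier, and how far does the number differ from level to level? What follows is electronic energy at B3LYP-D3(BJ)/def2-SVP in the gas phase, with each barrier counted from the reactant at its lowest located minimum, wherever nothing else is named. Level by level, the barrier in electronic energy above the reactant at its lowest located minimum in the gas phase, always with the saddle point and the minima on both sides as optimised at B3LYP-D3(BJ)/def2-SVP, comes to 37.3 kcal/mol at B3LYP-D3(BJ)/def2-SVP, 40.9 kcal/mol at B3LYP/6-31G(d), 40.6 kcal/mol at ωB97M-V/def2-TZVP, 40.1 kcal/mol at ωB97X-D/6-311+G(d,p) and 40.5 kcal/mol at ωB97X-D/def2-TZVP.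

Now the other end of the path: what separates the two minima? For the level of the geometries, the calculation arrives at a reaction energy of 4.5 kcal/mol at B3LYP-D3(BJ)/def2-SVP in the gas phase, in electronic energy, between the reactant and the product, each at its lowest located minimum. The single points open with a reaction energy of 4.8 kcal/mol at B3LYP/6-31G(d)//B3LYP-D3(BJ)/def2-SVP in the gas phase, in electronic energy, between the reactant and the product, each at its lowest located minimum. Next stands a reaction energy of 3.4 kcal/mol at ωB97M-V/def2-TZVP//B3LYP-D3(BJ)/def2-SVP in the gas phase, in electronic energy, between the reactant and the product, each at its lowest located minimum. The remaining two single points give a reaction energy of 3.6 kcal/mol at ωB97X-D/6-311+G(d,p)//B3LYP-D3(BJ)/def2-SVP in the gas phase, in electronic energy, between the reactant and the product, each at its lowest located minimum and a reaction energy of 3.6 kcal/mol at ωB97X-D/def2-TZVP//B3LYP-D3(BJ)/def2-SVP in the gas phase, in electronic energy, between the reactant and the product, each at its lowest located minimum.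

Back at the saddle point, how large is the shift for each single point, taken in the same order? For the first of them, set against B3LYP-D3(BJ)/def2-SVP, B3LYP/6-31G(d)//B3LYP-D3(BJ)/def2-SVP raises the barrier, counted from the reactant at its lowest located minimum, by 3.6 kcal/mol; both barriers are in electronic energy in the gas phase. For the second, set against B3LYP-D3(BJ)/def2-SVP, ωB97M-V/def2-TZVP//B3LYP-D3(BJ)/def2-SVP raises the barrier, counted from the reactant at its lowest located minimum, by 3.3 kcal/mol; both barriers are in electronic energy in the gas phase. For the third, set against B3LYP-D3(BJ)/def2-SVP, ωB97X-D/6-311+G(d,p)//B3LYP-D3(BJ)/def2-SVP raises the barrier, counted from the reactant at its lowest located minimum, by 2.8 kcal/mol; both barriers are in electronic energy in the gas phase. Finally, set against B3LYP-D3(BJ)/def2-SVP, ωB97X-D/def2-TZVP//B3LYP-D3(BJ)/def2-SVP raises the barrier, counted from the reactant at its lowest located minimum, by 3.2 kcal/mol; both barriers are in electronic energy in the gas phase.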